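`CC(C)C[C:3]([C:9](C)=[O:7])=[C:8]=[O:10].C[C:2]#[CH:4]`

What does swapping the isobutyl group on C3 for a dimethoxymethyl group do to this cycloaddition with propyne?

Start with the drawing. The isobutyl reactant is `C[C:9](=[O:7])[C:3](=[C:8]=[O:10])CC(C)C` and the dimethoxymethyl reactant is `COC(OC)[C:3](=[C:8]=[O:10])[C:9](C)=[O:7]`; each meets propyne, `[CH:4]#[C:2]C`. In both, C3 carries the varied group and has two other neighbours, the ketene carbon C8 and the acetyl carbon C9. C8 bears O10, and C9 bears a methyl group and O7. The reacting ends are C8 and O7: C8-C4 forms at one end of the alkyne, and O7-C2 forms at the other, where C2 carries the methyl group of propyne. The isobutyl product is `C[c:2]1[cH:4][c:8](=[O:10])[c:3](CC(C)C)[c:9](C)[o:7]1`, a six-membered ring. So the group sits on an atom that takes on no new partner, next to C8, which gains a bond, with C9 between it and O7.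

From these structures the forecaster reasoned that the ketene would be the electron-poor partner and the alkyne the comparatively electron-rich one. It reasoned that pulling density out of the ketene and acyl system should ease the cyclization. The two oxygen atoms of the dimethoxymethyl group should withdraw density inductively, and the isobutyl group should push density into the diene. The forecaster expected the dimethoxymethyl member to have the lower barrier. The forecaster thought the margin would stay limited because C3 would pass the inductive pull to the reacting ends only weakly.

The level is ωB97M-V/def2-TZVP//B3LYP-D3(BJ)/def2-SVP in the gas phase and the energies are given in electronic energy, unless something else is named; a barrier is counted from the separated molecules. As to the order of the two members, the blind forecast that the dimethoxymethyl member would have the lower barrier holds: the barrier in electronic energy above the separated molecules at ωB97M-V/def2-TZVP//B3LYP-D3(BJ)/def2-SVP in the gas phase for the dimethoxymethyl member, 20.8 kcal/mol, is lower than that for the isobutyl member, 22.1 kcal/mol. The blind forecast of 1.5 kcal/mol for the gap by which the dimethoxymethyl member would lie below the other, both barriers taken in electronic energy above the separated molecules at ωB97M-V/def2-TZVP//B3LYP-D3(BJ)/def2-SVP in the gas phase, came out 0.2 kcal/mol too large, which counts as a hit. Set side by side, the barrier in electronic energy above the separated molecules at ωB97M-V/def2-TZVP//B3LYP-D3(BJ)/def2-SVP in the gas phase of the isobutyl member lies 1.3 kcal/mol above that of the dimethoxymethyl member.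

Now the saddle points. By bond order is meant the Wiberg bond order in the IAO basis, by charge the IAO charge, at B3LYP-D3(BJ)/def2-SVP. The varied group stands next to C8, and C8-C4 is the bond to ask about now; O7-C2 lies at the other end of the forming ring. The two members are about the same in the O7-C2 distance, the C8-C4 distance, the charge on O7, the charge on C8, the charge on C2 and the charge on C4, all at the transition state. Within each member, the two forming bonds compare directly: at the transition state of the isobutyl member, O7-C2 is less advanced than C8-C4, and C8-C4 is further along than O7-C2 at the transition state of the dimethoxymethyl member. As for where on the path the saddle point stands, the transition state is early in both members. The step ends with the ring closed, and the reaction energy in electronic energy between the separate, relaxed molecules of the two sides at ωB97M-V/def2-TZVP//B3LYP-D3(BJ)/def2-SVP in the gas phase for the dimethoxymethyl member, -59.5 kcal/mol, and that for the isobutyl member, -59.8 kcal/mol, are about the same. Finally, with the geometry method alone, the barrier in electronic energy above the separated molecules at B3LYP-D3(BJ)/def2-SVP in the gas phase for the dimethoxymethyl member, 13.7 kcal/mol, is lower than that for the isobutyl member, 15.9 kcal/mol.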